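In `COC(N=[C:4]=[N:9]C)OC.[O:5]=[CH:6][OH:7]>>COC(/N=[C:4](/[NH:9]C)[O:5][CH:6]=[O:7])OC`, a methyl group sits on N9, the second nitrogen bonded to C4 carries a dimethoxymethyl group, and the acid has a single hydrogen on C6. As drawn, from left to right, this step is an addition of a carboxylic acid to a carbodiimide over a ring of six, giving the O-acylisourea. The left side holds two molecules. One is the carbodiimide, an open chain in which C4 is doubly bonded to both of its nitrogens. The other is formic acid, whose carbonyl oxygen is O5 and whose hydroxyl oxygen is O7, with H7 on O7. The right side holds one molecule, in which a formyloxy group and a methylamino group both stand on C4. The ring of the addition runs through C4, O5, C6, O7, H7 and N9. Two bonds are new: C4-O5 joins the carbonyl oxygen of the acid to the carbodiimide carbon, and N9-H7 gives the methyl-bearing nitrogen the hydrogen of the acid. The O7-H7 bond breaks. N9-C4 drops to a single bond. O5-C6 drops to a single bond, and C6-O7 rises to a double bond. O5 now bridges C4 and C6, and O7 is the carbonyl oxygen of the formyloxy group. In this class two molecules become one; the two reaction energies told here are taken between the separate, relaxed molecules of the two sides, as the product side's energy less the reactant side's; everything here is at B3LYP-D3(BJ)/def2-SVP in the gas phase, the geometries and harmonic frequencies too; free energies are for ideal gases at 298.15 K, each species at 1 atm; the entropy term of a correction is minus that temperature times the change of entropy, so a loss of entropy gives it a plus sign. This step's reaction energy: -20.5 kcal/mol in electronic energy, -4.9 kcal/mol in free energy; the correction is +15.6 kcal/mol. Two molecules end as one, so free motion has turned into vibration: the entropy term alone comes to +13.5 kcal/mol; zero-point energy and thermal enthalpy make up the other +2.1 kcal/mol of the correction. Across all classes, over 30,148 computed steps in which two molecules become one (none larger than 28 non-hydrogen atoms), the median of the corrections is +18.1 kcal/mol and four in five fall between +16.0 kcal/mol and +19.8 kcal/mol; without a class to go by, the rule by the count of molecules gives the estimate: the electronic reaction energy plus 18.1 kcal/mol, with a margin of 2.1 kcal/mol. That margin comes from the classes counted, most of them cycloadditions, and does not hold for every class: many steps that join two molecules add only about 15 kcal/mol. Among 71 counted steps of this class the median correction is +15.3 kcal/mol; +14.6 kcal/mol to +16.4 kcal/mol holds four in five; this step's own correction lies inside that range. To estimate the reaction energy in free energy of a further step of this class, add 15.3 kcal/mol to its electronic reaction energy and allow a margin of 1.1 kcal/mol, and at least four in five of the counted corrections lie that near the median; what the margin covers is the correction's spread, not the error of a reaction energy. The rule by the count of molecules, worked on this step, gives -2.4 kcal/mol where the calculation has -4.9 kcal/mol: 2.5 kcal/mol apart, outside that rule's margin of 2.1 kcal/mol. The class's rule yields -20.5 kcal/mol plus 15.3 kcal/mol, that is -5.2 kcal/mol, and leaves 0.3 kcal/mol to the computed -4.9 kcal/mol: inside the class's margin of 1.1 kcal/mol; on this step the class's rule is the closer of the two.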